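How does this chlorinated four-membered ring open, and what separates the path to the E-alkene from the path to the Z-alkene?

Begin with the drawing, `O=[C:2]1[CH:9]=[C:7](Cl)[C@@H:4]1c1cccnc1`, and go round the ring atom by atom. C2 carries the carbonyl oxygen. Its neighbour C4 carries a hydrogen and the pyridyl ring, joined through a ring carbon. C7, next to C4, carries the chlorine, and C9, between C7 and C2, carries a hydrogen. C7 and C9 share the ring's double bond. C4 is the one stereocentre, and the second drawing, `O=[C:2]1[CH:9]=[C:7](Cl)[C@H:4]1c1cccnc1`, differs from the first only in the hand of C4. The two are mirror images, and either enantiomer can take either path.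

Now the bonds, which are the same on both paths. C2-C4 breaks. C2-C9 rises to a double bond, C7-C4 rises to a double bond, and C9-C7 drops to a single bond. The ring is gone, and C2 ends as the central carbon of a ketene. With labels on the atoms, one path reads `O=[C:2]1[CH:9]=[C:7](Cl)[C@@H:4]1c1cccnc1>>O=[C:2]=[CH:9]/[C:7](Cl)=[CH:4]\c1cccnc1` and the other reads `O=[C:2]1[CH:9]=[C:7](Cl)[C@H:4]1c1cccnc1>>O=[C:2]=[CH:9]/[C:7](Cl)=[CH:4]/c1cccnc1`.

What differs is the alkene. In `O=[C:2]=[CH:9]/[C:7](Cl)=[CH:4]/c1cccnc1`, the Z-alkene, the pyridyl group on C4 stands on the same side of the C7-C4 double bond as the chlorine. In `O=[C:2]=[CH:9]/[C:7](Cl)=[CH:4]\c1cccnc1`, the E-alkene, it stands on the same side as C9.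

Before any number, ask what the drawings alone suggest. The forecaster reasoned that the two paths would differ only in which way the pyridyl group swings as C2-C4 breaks. It pictured the group turning outward on the way to the Z-alkene. The E-alkene would need an inward turn past the ketene fragment. The forecaster thought that an aryl group would resist that inward turn on two counts. The ring should meet repulsion from the ketene unit. Its pi system should also interact badly with the electron-rich breaking bond. The ring nitrogen might soften the outward preference slightly, but it would not reverse it. The forecaster expected that the Z-alkene path would have the lower barrier, and it guessed a size for the gap.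

Barriers are counted from the reactant at its lowest located minimum; unless something else is named they are given in electronic energy, in the gas phase, at ωB97M-V/def2-TZVP//B3LYP-D3(BJ)/def2-SVP. The ordering of the two paths: the blind forecast that the Z-alkene path would have the lower barrier holds: the barrier in electronic energy above the reactant at its lowest located minimum at ωB97M-V/def2-TZVP//B3LYP-D3(BJ)/def2-SVP in the gas phase on the E-alkene path, 27.2 kcal/mol, is higher than that on the Z-alkene path, 23.2 kcal/mol. The blind forecast of 4.0 kcal/mol for the gap by which the Z-alkene path would lie below the other, both barriers taken in electronic energy above the reactant at its lowest located minimum at ωB97M-V/def2-TZVP//B3LYP-D3(BJ)/def2-SVP in the gas phase, came out exactly right, which counts as a hit.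

Side by side, the barrier in electronic energy above the reactant at its lowest located minimum at ωB97M-V/def2-TZVP//B3LYP-D3(BJ)/def2-SVP in the gas phase of the E-alkene path lies 4.0 kcal/mol above that of the Z-alkene path. The Z-alkene path is favoured over the E-alkene path, of the paths computed.

Now look inside the two saddle points, at the bond that breaks on both paths. The bond orders are of Wiberg's kind, in the IAO basis, at B3LYP-D3(BJ)/def2-SVP. For the breaking bond, the two paths are about the same in the C2-C4 distance and the share of its change in bond order that C2-C4 has made, all at the transition state.

Next come the two ketene products, at the far end of each path. For these, the reaction energy in electronic energy between the separate, relaxed molecules of the two sides at ωB97M-V/def2-TZVP//B3LYP-D3(BJ)/def2-SVP in the gas phase on the Z-alkene path, -1.9 kcal/mol, and that on the E-alkene path, -2.4 kcal/mol, are about the same.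

One more view comes from the method that optimised the structures, which gives barriers of its own. The barrier in electronic energy above the reactant at its lowest located minimum at B3LYP-D3(BJ)/def2-SVP in the gas phase on the E-alkene path, 22.8 kcal/mol, is higher than that on the Z-alkene path, 18.0 kcal/mol.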